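`CCC/[CH:6]=[CH:8]\[CH2:9][B:2](C)C`

I start with what is drawn. Boron B2 carries two methyl groups and sits on the methylene carbon C9. C9 is joined to C8, and C8 is double-bonded to C6, which bears the propyl group. The step is `CCC/[CH:6]=[CH:8]\[CH2:9][B:2](C)C>>CCC[C@H:6]([CH:8]=[CH2:9])[B:2](C)C`. The step drawn here, read from left to right, is a 1,3-borotropic shift of an allylboron compound.

I read off the changes. The B2-C6 bond forms and the B2-C9 bond breaks. C9-C8 rises to a double bond and C8-C6 drops to a single bond. In the product, boron sits on C6 beside the propyl group, and the alkene is terminal.

What should that cost? The forecaster reasoned that the vacant orbital on boron should make this step easy. It also thought that the long, polarizable bond to carbon would help. For the two ends, the forecaster reasoned that trading a disubstituted internal alkene for a terminal one should cost alkene stabilization. It expected the cis geometry of the reactant to offset some of that cost. The forecaster argued that boron should bind a secondary carbon somewhat more weakly than a primary one. It concluded that the product should lie above the reactant.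

Now I need energies. The level is ωB97M-V/def2-TZVP//B3LYP-D3(BJ)/def2-SVP in the gas phase and the energies are given in electronic energy, unless something else is named; a barrier is counted from the reactant at its lowest located minimum. The calculation gives a barrier of 14.5 kcal/mol in electronic energy above the reactant at its lowest located minimum at ωB97M-V/def2-TZVP//B3LYP-D3(BJ)/def2-SVP in the gas phase. The blind forecast of 14.0 kcal/mol for the barrier in electronic energy above the reactant at its lowest located minimum at ωB97M-V/def2-TZVP//B3LYP-D3(BJ)/def2-SVP in the gas phase was 0.5 kcal/mol too low, which counts as a hit.

Next I ask where the count starts. I move the zero to the minimum at the reactant end of the path. From that point I read a barrier of 14.5 kcal/mol in electronic energy above the minimum at the reactant end of the path at ωB97M-V/def2-TZVP//B3LYP-D3(BJ)/def2-SVP in the gas phase.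

I keep the geometries and change the method. The barrier in electronic energy above the reactant at its lowest located minimum in the gas phase, always with the saddle point and the minima on both sides as optimised at B3LYP-D3(BJ)/def2-SVP, comes to 17.1 kcal/mol at B3LYP-D3(BJ)/def2-SVP, 12.9 kcal/mol at M06-2X/def2-TZVP, 11.5 kcal/mol at PBE0-D3(BJ)/def2-SVP and 14.5 kcal/mol at ωB97M-V/def2-TZVP. I take the two shifts one at a time. In electronic energy in the gas phase, the change from B3LYP-D3(BJ)/def2-SVP to M06-2X/def2-TZVP//B3LYP-D3(BJ)/def2-SVP lowers the barrier, counted from the reactant at its lowest located minimum, by 4.2 kcal/mol. In electronic energy in the gas phase, the change from B3LYP-D3(BJ)/def2-SVP to PBE0-D3(BJ)/def2-SVP//B3LYP-D3(BJ)/def2-SVP lowers the barrier, counted from the reactant at its lowest located minimum, by 5.6 kcal/mol.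

Last comes where the step leads. I find a 4.2 kcal/mol reaction energy in electronic energy between the minima at the two ends of the path at ωB97M-V/def2-TZVP//B3LYP-D3(BJ)/def2-SVP in the gas phase. The same two minima show a 4.5 kcal/mol reaction energy in electronic energy between the minima at the two ends of the path at B3LYP-D3(BJ)/def2-SVP in the gas phase. The molecules on their own have a 2.3 kcal/mol reaction energy in electronic energy between the separate, relaxed molecules of the two sides at ωB97M-V/def2-TZVP//B3LYP-D3(BJ)/def2-SVP in the gas phase. The blind forecast of 2.5 kcal/mol for the reaction energy in electronic energy between the separate, relaxed molecules of the two sides at ωB97M-V/def2-TZVP//B3LYP-D3(BJ)/def2-SVP in the gas phase was 0.2 kcal/mol too high, which counts as a hit.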